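Start with what is drawn. The first compound is `CC(=O)c1ccc(-[n:7]2[n:9][c:6](C)[o:2][c:3]2=O)cc1` and the second is `C[Si](C)(C)C[n:7]1[n:9][c:6](C)[o:2][c:3]1=O`. Each is a five-membered ring holding two nitrogens, one oxygen and two carbons, with a methyl group on one ring carbon and a carbonyl on the other. The labels are the same in both: C6 carries the methyl group, C3 carries the carbonyl, and O2 sits between them. N9 joins C6 to N7, and N7 is bonded to C3. The one thing that differs is the group on N7: a 4-acetylphenyl ring in one member, a (trimethylsilyl)methyl group in the other. That group sits directly on a reacting atom.

For the 4-acetylphenyl member the step is drawn as `CC(=O)c1ccc(-[n:7]2[n:9][c:6](C)[o:2][c:3]2=O)cc1>>CC(=O)c1ccc([N-:7][N+:9]#[C:6]C)cc1.O=[C:3]=[O:2]`, and for the (trimethylsilyl)methyl member as `C[Si](C)(C)C[n:7]1[n:9][c:6](C)[o:2][c:3]1=O>>C[Si](C)(C)C[N-:7][N+:9]#[C:6]C.O=[C:3]=[O:2]`. Two bonds break, C6-O2 and N7-C3. Carbon dioxide leaves with C3 and O2, and the other fragment has a formal negative charge on N7 and a formal positive charge on N9, with N9 triply bonded to C6.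

From the structures alone, the forecaster reasoned that the barrier would depend on how well the group on N7 would handle the negative charge arriving there. It thought the (trimethylsilyl)methyl group would offer N7 no conjugation, and it expected a comparatively high barrier for that member. The forecaster reasoned that in the 4-acetylphenyl member the charge would spread through the ring and on into the acetyl carbonyl. It thought part of this conjugation would already exist in the reactant, but that the net effect would favour the transition state. It expected the 4-acetylphenyl member to have the lower barrier, and it put a figure on the gap.

Barriers are counted from the reactant at its lowest located minimum; unless something else is named they are given in electronic energy, in the gas phase, at ωB97M-V/def2-TZVP//B3LYP-D3(BJ)/def2-SVP. On the order of the two members, the blind forecast that the 4-acetylphenyl member would have the lower barrier holds: the barrier in electronic energy above the reactant at its lowest located minimum at ωB97M-V/def2-TZVP//B3LYP-D3(BJ)/def2-SVP in the gas phase for the 4-acetylphenyl member, 59.0 kcal/mol, is lower than that for the (trimethylsilyl)methyl member, 60.7 kcal/mol. The blind forecast of 3.0 kcal/mol for the gap by which the 4-acetylphenyl member would lie below the other, both barriers taken in electronic energy above the reactant at its lowest located minimum at ωB97M-V/def2-TZVP//B3LYP-D3(BJ)/def2-SVP in the gas phase, came out 1.3 kcal/mol too large, which counts as a hit. Across the pair, the barrier in electronic energy above the reactant at its lowest located minimum at ωB97M-V/def2-TZVP//B3LYP-D3(BJ)/def2-SVP in the gas phase of the 4-acetylphenyl member lies 1.7 kcal/mol below that of the (trimethylsilyl)methyl member.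

What happens at the two transition states? By bond order is meant the Wiberg bond order in the IAO basis, by charge the IAO charge, at B3LYP-D3(BJ)/def2-SVP. The group was changed on N7, and N7 is one end of N7-C3. The bonds to ask about are N7-C3 and C6-O2, the other bond that breaks. C6-O2 is further along than N7-C3 at the transition state of the 4-acetylphenyl member, and at the transition state of the (trimethylsilyl)methyl member, N7-C3 is less advanced than C6-O2. How evenly do the two bonds move within each member? The synchronicity at the transition state of the (trimethylsilyl)methyl member, 0.69, is smaller than that at the transition state of the 4-acetylphenyl member, 0.78.

Now the place on the path and the atoms of the N7-C3 bond. The transition state is late in both members, and the two members are about the same in the mean share of their change in bond order that the two breaking bonds have made, the charge on N7 and the charge on C3, all at the transition state. Where does the step end? The reaction energy in electronic energy between the separate, relaxed molecules of the two sides at ωB97M-V/def2-TZVP//B3LYP-D3(BJ)/def2-SVP in the gas phase for the 4-acetylphenyl member, 47.9 kcal/mol, is lower than that for the (trimethylsilyl)methyl member, 54.5 kcal/mol.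

That leaves the two ends of the C6-O2 bond, starting from the oxygen. The charge on O2 at the transition state of the 4-acetylphenyl member, -0.48 e, is more positive than that at the transition state of the (trimethylsilyl)methyl member, -0.53 e. C6 is the carbon that keeps its methyl group in both products. The charge on C6 at the transition state of the 4-acetylphenyl member, 0.25 e, is more positive than that at the transition state of the (trimethylsilyl)methyl member, 0.20 e. How does the barrier go with the charge on C6 in this pair?

In this pair the lower barrier in electronic energy above the reactant at its lowest located minimum at ωB97M-V/def2-TZVP//B3LYP-D3(BJ)/def2-SVP in the gas phase goes with the more positive charge on C6 at the transition state.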